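`C/[CH:2]=[C:5](/C)[O:3][B:9](C)C.C=C[CH:4]=[O:8]`

The ring of six atoms in which the bonds change runs from C2 through C5, O3, B9, O8 and C4 back to C2, in the reaction as drawn: `C/[CH:2]=[C:5](/C)[O:3][B:9](C)C.C=C[CH:4]=[O:8]>>C=C[C@H:4]([C@H:2](C)[C:5](C)=[O:3])[O:8][B:9](C)C`. The step drawn here, read from left to right, is an aldol addition of a boron enolate to an aldehyde over a ring of six in which boron passes from the enolate's oxygen to the aldehyde's. The enolate is `C/[CH:2]=[C:5](/C)[O:3][B:9](C)C`: C2 and C5 share its carbon-carbon double bond, and a methyl group sits on each of them, the one on C2 standing cis to O3 across that bond. Two further methyl groups sit on B9. The aldehyde is `C=C[CH:4]=[O:8]`, with O8 double-bonded to C4 in its carbonyl group and a vinyl group on C4. Every atom on the reactant side is uncharged as drawn, and neither reactant holds a stereocentre. The product side holds one molecule, `C=C[C@@H:4]([O:8][B:9](C)C)[C@H:2](C)[C:5](C)=[O:3]`, also uncharged. In it, C2-C4 is a new bond, and it joins the carbon skeletons of the enolate and the aldehyde. B9-O8 is the second new bond. O3-B9 is lost. C5-O3 rises to a double bond, the carbonyl group of a ketone. C2-C5 drops to a single bond, and O8-C4 drops to a single bond. C2 and C4 each carry four different groups in the product, and both are drawn as stereocentres, each with one hydrogen. The class is one in which two molecules become one; the two reaction energies told here are taken between the separate, relaxed molecules of the two sides, as the product side's energy less the reactant side's; the geometries, the harmonic frequencies and the energies all come from one level, B3LYP-D3(BJ)/def2-SVP in the gas phase. This step has an electronic reaction energy of -25.9 kcal/mol; with zero-point energy it stands at -22.5 kcal/mol: a correction of +3.4 kcal/mol. Zero-point energy is what vibrations hold even at absolute zero; one molecule made from two has more vibrations than the two had together. Over 22,029 computed steps of every class in which two molecules become one (up to 28 non-hydrogen atoms), +4.5 kcal/mol is the median correction, and from +3.4 kcal/mol to +5.6 kcal/mol lie four in five; where no class is known, add 4.5 kcal/mol to the electronic reaction energy and keep a margin of 1.1 kcal/mol. That count is mostly of cycloadditions, though, and a whole class of any kind can lie outside its margin. +4.2 kcal/mol is the median correction of 54 counted steps of this one class; four in five of them lie from +3.5 kcal/mol to +4.8 kcal/mol; this step's own correction lies under that range. The finer rule puts the reaction energy with zero-point energy of a further step of the class at its electronic reaction energy plus 4.2 kcal/mol, margin 0.7 kcal/mol (how far that range reaches from its median); a margin here is on the correction alone, not on the reaction energy's own accuracy. This step by the coarser rule: -21.4 kcal/mol, against -22.5 kcal/mol from the calculation, a gap of 1.1 kcal/mol, inside that rule's margin of 1.1 kcal/mol. The class's rule, worked likewise: -25.9 kcal/mol plus 4.2 kcal/mol gives -21.7 kcal/mol, 0.8 kcal/mol from the computed -22.5 kcal/mol, outside the class's margin of 0.7 kcal/mol; the nearer estimate is the class's.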